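Student: When this azide meets this alkene, where along the way does the top of the hill sit, and what do the two new bonds look like there?

Let us begin with what the drawings show. The azide is `N#CC[N:2]=[N+:4]=[N-:8]`. Its three nitrogens run N2, N4, N8 in a chain; N2 carries a methylene group that in turn bears a cyano group, N4 is drawn with a positive formal charge, and the terminal N8 with a negative one. The alkene is `COC[C:5](C)=[CH2:6]`. Its carbon C5 carries a methyl group and a methoxymethyl group, while C6 is an unsubstituted methylene end.

The product is `COC[C@:5]1(C)[N:8]=[N:4][N:2](CC#N)[CH2:6]1`, a ring of five atoms as drawn. Reading around it, N2 is now joined to C6 and N8 to C5. Two bonds form: N2-C6 forms between the substituted nitrogen and the methylene end, and N8-C5 forms between the terminal nitrogen and the carbon with two carbon substituents. Within the alkene, C6-C5 drops to a single bond, and within the azide, so does N2-N4. C5 ends with four different neighbours, so it becomes a stereocentre. The reacting atoms N2, N4, N8, C5 and C6 form a ring of five atoms at the transition state.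

That leaves open questions. Where on the path does the transition state lie? How long are the two new bonds there, and how much bond is in each? How high is the barrier? And where do the atoms stand close to the product end?

Two conventions are needed to follow the path. For the bonds, by bond order is meant the Wiberg bond order in the IAO basis. For the heights, energies are given in electronic energy at B3LYP-D3(BJ)/def2-SVP in the gas phase, unless something else is named, and a barrier is counted from the complex of the two partners.

Now walk from the reactant end and stop at the crest, looking at the two gaps between nitrogen and carbon. In the calculation, at 40% of the stretch of the path in which the bonds change the electronic energy at B3LYP-D3(BJ)/def2-SVP in the gas phase is 18.2 kcal/mol above the complex of the two partners, with N2-C6 at 2.19 Å (bond order 0.31), N8-C5 at 2.18 Å (0.32). As for the location of the saddle point, the transition state lies at 40% of the stretch of the path in which the bonds change. The height of this crest is an 18.2 kcal/mol barrier in electronic energy above the complex of the two partners at B3LYP-D3(BJ)/def2-SVP in the gas phase. On the same geometries, a second treatment of the energy yields a 22.7 kcal/mol barrier in electronic energy above the complex of the two partners at ωB97M-V/def2-TZVP//B3LYP-D3(BJ)/def2-SVP in the gas phase.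

You may also ask how each new bond progresses. For one of them, N2-C6 reaches half of its change at 54% of the stretch of the path in which the bonds change. For the other, N8-C5 reaches half of its change at 53% of that stretch.

Beyond the crest, keep your eye on the same two distances and on the energy, and move on to the product end of the stretch, where the ring is closing. The computed path shows that at 97% of the stretch of the path in which the bonds change the electronic energy at B3LYP-D3(BJ)/def2-SVP in the gas phase is 15.1 kcal/mol below the complex of the two partners, with N2-C6 at 1.58 Å (bond order 0.91), N8-C5 at 1.62 Å (0.88).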